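Both ketones are five-membered rings with a methyl group on one alkene carbon and the group under study on the other: `CC1=C(C(F)(F)F)CC(=O)C1` and `CC1=C(Cl)CC(=O)C1`. The trifluoromethyl member and the chloro member differ in that one group and in nothing else. Written with labels for the trifluoromethyl member, the step is `C[C:4]1=[C:3](C(F)(F)F)[CH2:8][C:2](=[O:9])[CH2:5]1>>C[C:4]([C:3](C(F)(F)F)=[CH2:8])=[CH2:5].[C-:2]#[O+:9]`. The carbonyl carbon C2 gives up its bonds to the two methylene carbons C5 and C8, so carbon monoxide leaves and a diene remains. C8-C3 rises to a double bond, C4-C5 rises to a double bond, C2-O9 rises to a triple bond, and C3-C4 drops to a single bond. The varied group sits on C3. That atom holds no breaking bond, but it is joined to C8, and its other alkene neighbour C4 carries the methyl group.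

From these structures the forecaster reasoned that the pull of ring electrons toward the departing carbonyl carbon would leave the hydrocarbon fragment electron-poor. It expected chlorine to feed that fragment through its lone pairs and so lower the barrier. It expected the trifluoromethyl group to offer nothing back and to raise the barrier. The forecaster concluded that the chloro member would have the lower barrier, and it put a figure on the gap.

Unless something else is named, an energy here is an electronic energy at ωB97M-V/def2-TZVP on geometries from B3LYP-D3(BJ)/def2-SVP in the gas phase, and a barrier is counted from the reactant at its lowest located minimum. The blind forecast that the chloro member would have the lower barrier does not hold: the barrier in electronic energy above the reactant at its lowest located minimum at ωB97M-V/def2-TZVP//B3LYP-D3(BJ)/def2-SVP in the gas phase for the chloro member, 58.1 kcal/mol, is higher than that for the trifluoromethyl member, 56.9 kcal/mol. The blind forecast of 1.5 kcal/mol for the gap by which the chloro member would lie below the other, both barriers taken in electronic energy above the reactant at its lowest located minimum at ωB97M-V/def2-TZVP//B3LYP-D3(BJ)/def2-SVP in the gas phase, came out 2.7 kcal/mol too large. Stated from one member to the other, the barrier in electronic energy above the reactant at its lowest located minimum at ωB97M-V/def2-TZVP//B3LYP-D3(BJ)/def2-SVP in the gas phase of the trifluoromethyl member lies 1.2 kcal/mol below that of the chloro member.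

The transition states come next. C3 is joined to C8, and C8 is bonded to the carbonyl carbon. The bonds to ask about are C8-C2 and then C5-C2 at the other methylene. Bond orders are Wiberg bond orders in the IAO basis, at B3LYP-D3(BJ)/def2-SVP. At the transition state of the trifluoromethyl member, C5-C2 and C8-C2 are about equally far along. With chlorine on C3, C5-C2 and C8-C2 are about equally far along at the transition state of the chloro member. Across the pair, the two members are about the same in the mean share of their change in bond order that the two breaking bonds have made, the share of its change in bond order that C8-C2 has made, the share of its change in bond order that C5-C2 has made and the synchronicity, all at the transition state. As for the place of the saddle point on the path, the transition state is central in both members.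

The step ends in carbon monoxide and a diene, `C=C(C)C(=C)C(F)(F)F` in one case and `C=C(C)C(=C)Cl` in the other. At that end of the step, the reaction energy in electronic energy between the separate, relaxed molecules of the two sides at ωB97M-V/def2-TZVP//B3LYP-D3(BJ)/def2-SVP in the gas phase for the chloro member, 26.5 kcal/mol, and that for the trifluoromethyl member, 26.4 kcal/mol, are about the same.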